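`FC=[C:9]=[O:1].O=[C:3]=[CH:5]Br`

Start with the groups. Each partner is a ketene: a central carbon doubly bonded to an oxygen on one side and to an outer carbon on the other, and that outer carbon carries one hydrogen and one halogen. In one partner the halogen is fluorine, in the other bromine. The central carbon of the fluorine partner is C9, and its oxygen is O1. The central carbon of the bromine partner is C3, and the outer carbon next to it, the one bearing bromine and hydrogen, is C5. So the bromine sits directly on C5, and the fluorine sits one atom away from C9.

The step as drawn is `FC=[C:9]=[O:1].O=[C:3]=[CH:5]Br>>O=[C:3]1[O:1]/[C:9](=C/F)[C@@H:5]1Br`.

Now follow the atoms across the arrow. The bromine partner reacts across its carbon-carbon double bond, and the fluorine partner reacts across its carbon-oxygen double bond. C5 takes C9 as a new neighbour: C5-C9 forms. O1 stays on C9 and takes C3 as a new neighbour: C3-O1 forms. C9-O1 drops to a single bond, and C5-C3 drops to a single bond. Two bonds form in the same step, and every atom of both partners ends up in the product.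

The product as drawn holds a four-membered ring. Its ring atoms are C3, O1, C9 and C5. C3 keeps its own carbonyl oxygen, and with O1 it makes the ester link of a four-membered lactone. C5 keeps its bromine and its hydrogen. C9 keeps its double bond to the fluorine-bearing carbon, which stands outside the ring. What remains is the height of the barrier for this step.

Each number in a solvent rests on single points at the gas-phase geometries, in electronic energy at B3LYP-D3(BJ)/def2-SVP, and is set against the gas phase; the barrier is counted from the complex of the two partners; up to 0.5 kcal/mol counts as about the same. The calculation finds a barrier of 13.8 kcal/mol in the gas phase for this step. In the conductor-like model acetonitrile lowers the barrier by 3.5 kcal/mol and toluene lowers it by 1.9 kcal/mol. In SMD acetonitrile lowers the barrier by 3.0 kcal/mol and toluene lowers it by 1.5 kcal/mol. For each solvent the two continuum models, the conductor-like one and SMD, give barriers within 0.5 kcal/mol of each other. By charge is meant the IAO charge. As drawn, the labelled atoms are the two central ketene carbons C3 and C9, the oxygen O1 and the bromine-bearing carbon C5; C5-C9 and C3-O1 form, while C5-C3 and C9-O1 drop to single bonds. At the transition state the labelled atoms bear about as much charge, signs aside, as at the reactant end of the path: within 0.10 e. Take the 8,461 steps computed alike whose labelled atoms bear about as much charge, signs aside, at the transition state, within 0.10 e: in every 100 of them acetonitrile in the conductor-like model lowers the barrier in 54, leaves it about the same in 33 and raises it in 13; this step is among the 54 with the lower barrier; in SMD acetonitrile lowers this step's barrier.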